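Which bonds have to be made and broken in `Cc1cc[c:7]([O:5]/[CH:6]=[N:3]/c2ccccc2)cc1>>Cc1cc[c:7]([N:3](c2ccccc2)[CH:6]=[O:5])cc1`, and how do I read this step?

C7-N3 has to be made, and C7-O5 has to be broken. The step drawn here, read from left to right, is a Chapman rearrangement.

Start on the left side. The reactant holds two benzene rings joined by a link of three atoms: O5, C6 and N3. One ring is a para-tolyl ring: C7 is the ring carbon that bears O5, and a methyl group stands on the ring carbon opposite C7. The other ring is a phenyl group on N3. C6 lies between the two heteroatoms and carries one hydrogen, with a single bond to O5 and a double bond to N3. O5 has two neighbours, C7 and C6, and N3 also has two, C6 and the phenyl ring.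

Now the right side. The product is a formamide, and the two molecules are isomers. C7 passes from O5 to N3, carrying its ring with it. N3 now has three carbon neighbours: C7, C6 and the bonded carbon of the phenyl ring. It bears no hydrogen. O5 is bonded to C6 alone, and these two atoms, with the hydrogen on C6, make up a formyl group on N3. Within the link, O5-C6 rises to a double bond, and C6-N3 drops to a single bond.

One set of geometries, optimised at B3LYP-D3(BJ)/def2-SVP, serves both levels; the energies are electronic, in the gas phase; a reaction energy is the difference between the reactant and the product, each at its lowest located minimum. For this step the calculation gives a reaction energy of -18.0 kcal/mol at B3LYP-D3(BJ)/def2-SVP and of -17.9 kcal/mol at B3LYP-D3(BJ)/def2-TZVP: the reaction energy shifts by +0.1 kcal/mol. Over 151 counted steps of this class, the median shift is +1.0 kcal/mol and eight of ten fall between +0.2 kcal/mol and +1.6 kcal/mol; among those counted, this step lies under that span. For a further step of this class, the estimate of the reaction energy at B3LYP-D3(BJ)/def2-TZVP is the value at B3LYP-D3(BJ)/def2-SVP plus 1.0 kcal/mol, allowing 0.8 kcal/mol, as far as that span reaches from the median; such a margin covers the move from one level to the other and says nothing of the error left at the second. On this step: -18.0 kcal/mol plus 1.0 kcal/mol gives -17.0 kcal/mol, where B3LYP-D3(BJ)/def2-TZVP gives -17.9 kcal/mol; the two values lie 0.9 kcal/mol apart, outside the margin.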